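Both reactions open the same ring. Each reactant is a six-membered ring of five carbons and one sulfur, with two methyl groups on a single ring carbon. The step, written out for one of the two, is `C[C:9]1(C)[CH:3]=[C:8](c2cc(F)cc(F)c2)[CH:7]=[CH:1][S:5]1>>C[C:9](C)=[CH:3]/[C:8](c1cc(F)cc(F)c1)=[CH:7]\[CH:1]=[S:5]`. One bond breaks, S5-C9, and the ring becomes an open chain that ends in a carbon-sulfur double bond. Along that chain the double bonds shift: C9-C3, C8-C7 and S5-C1 each rise to a double bond, and C3-C8 and C7-C1 each drop to a single bond.

What changes between the reactions is one group on C8. The 3,5-difluorophenyl member starts from `C[C:9]1(C)[CH:3]=[C:8](c2cc(F)cc(F)c2)[CH:7]=[CH:1][S:5]1`, the tert-butyl member from `C[C:9]1(C)[CH:3]=[C:8](C(C)(C)C)[CH:7]=[CH:1][S:5]1`. C8 is neither end of the breaking bond. It is joined on one side to C3, which is joined to C9, and on the other side to C7, which leads through C1 to S5. C8 thus lies two bonds from C9 and three from S5, and both C3-C8 and C8-C7 change their drawn order. Does a group at this position alter the barrier at all, and in which direction? Where at the transition state does any difference between the two members appear: at C9, at S5, or at the end of the step?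

The setting, unless another is named: electronic energy, ωB97M-V/def2-TZVP//B3LYP-D3(BJ)/def2-SVP, the gas phase; a barrier is measured from the reactant at its lowest located minimum. For this pair, going from the 3,5-difluorophenyl member to the tert-butyl member raises the barrier in electronic energy above the reactant at its lowest located minimum at ωB97M-V/def2-TZVP//B3LYP-D3(BJ)/def2-SVP in the gas phase by 1.2 kcal/mol, from 30.2 kcal/mol to 31.4 kcal/mol.

By bond order is meant the Wiberg bond order in the IAO basis, by charge the IAO charge, at B3LYP-D3(BJ)/def2-SVP. The two saddle points can now be set side by side. As for their position on the path, the transition state is late in both members. The breaking bond has two ends, and the question at each is what charge it carries. C9 comes up for inspection now, the end reached from C8 through C3 alone. The charge on C9 at the transition state of the 3,5-difluorophenyl member, 0.13 e, and that at the transition state of the tert-butyl member, 0.13 e, are about the same. The other end is S5, reached from C8 through C7 and C1. The charge on S5 at the transition state of the 3,5-difluorophenyl member, -0.06 e, is more positive than that at the transition state of the tert-butyl member, -0.09 e.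

There remains the open chain at the end of the path. Where does each member finish? The reaction energy in electronic energy between the reactant and the product, each at its lowest located minimum at ωB97M-V/def2-TZVP//B3LYP-D3(BJ)/def2-SVP in the gas phase for the 3,5-difluorophenyl member, 18.0 kcal/mol, and that for the tert-butyl member, 17.8 kcal/mol, are about the same. A second pair of barriers closes the comparison. The barrier in electronic energy above the reactant at its lowest located minimum at B3LYP-D3(BJ)/def2-SVP in the gas phase for the tert-butyl member, 23.1 kcal/mol, is higher than that for the 3,5-difluorophenyl member, 21.6 kcal/mol.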